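Notes on this one step, for later.

Start with the drawing. `C[CH:4]=[O:6]` has a methyl group and a hydrogen on the carbonyl carbon C4, and O6 is doubly bonded to C4. In `[CH3:1][CH2:3][NH:5]O` the nitrogen N5 carries a hydroxy group, one hydrogen and an ethyl group: C3 is the methylene carbon on N5, C1 is the methyl carbon bonded to C3, and H1 is one of the hydrogens on C1. So H1 sits on the carbon next to the one that holds N5.

Now the other side: `[CH2:1]=[CH2:3]` and `C[CH:4]([OH:6])[NH:5]O`. N5-C4 forms and H1-O6 forms; C1-H1 breaks and C3-N5 breaks. C4-O6 drops to a single bond and C3-C1 rises to a double bond. The ethyl group has left N5 as `[CH2:1]=[CH2:3]`, N5 keeps its hydroxy group and now stands on C4, and O6 ends up holding the former H1. Two bonds form and two break in this one step.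

The saddle point and the minima on both sides were optimised at B3LYP-D3(BJ)/def2-SVP in gas phase. At the saddle point the reacting atoms form a ring of six atoms: N5, C4, O6, H1, C1 and C3. The other levels here are single points on those structures.

What is open: how high is the barrier at the level of the optimisation, what does each other level give for it, and which way and by how much does the number shift against the optimisation's level? And where does the reaction energy land at each level?

What follows is electronic energy at B3LYP-D3(BJ)/def2-SVP in the gas phase wherever nothing else is named, with each barrier counted from the separated molecules. On the optimised structures the calculation arrives at a barrier of 36.8 kcal/mol in electronic energy above the separated molecules at B3LYP-D3(BJ)/def2-SVP in the gas phase. For the two sides of the step it has a reaction energy of 9.9 kcal/mol in electronic energy between the separate, relaxed molecules of the two sides at B3LYP-D3(BJ)/def2-SVP in the gas phase.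

Next is B3LYP/def2-SVP, which shares its basis set with the optimisation's level. Its single point brings a barrier of 42.8 kcal/mol in electronic energy above the separated molecules at B3LYP/def2-SVP//B3LYP-D3(BJ)/def2-SVP in the gas phase. The step itself comes out with a reaction energy of 10.3 kcal/mol in electronic energy between the separate, relaxed molecules of the two sides at B3LYP/def2-SVP//B3LYP-D3(BJ)/def2-SVP in the gas phase. Going from B3LYP-D3(BJ)/def2-SVP to B3LYP/def2-SVP//B3LYP-D3(BJ)/def2-SVP, in electronic energy in the gas phase, raises the barrier, counted from the separated molecules, by 6.0 kcal/mol.

Two levels remain, and they share a second basis set. Take M06-2X/def2-TZVP: its single point yields a barrier of 40.5 kcal/mol in electronic energy above the separated molecules at M06-2X/def2-TZVP//B3LYP-D3(BJ)/def2-SVP in the gas phase. For the step as a whole there is a reaction energy of 5.8 kcal/mol in electronic energy between the separate, relaxed molecules of the two sides at M06-2X/def2-TZVP//B3LYP-D3(BJ)/def2-SVP in the gas phase. Going from B3LYP-D3(BJ)/def2-SVP to M06-2X/def2-TZVP//B3LYP-D3(BJ)/def2-SVP, in electronic energy in the gas phase, raises the barrier, counted from the separated molecules, by 3.8 kcal/mol.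

Last, ωB97M-V/def2-TZVP, again a single point on the same structures, has a barrier of 42.1 kcal/mol in electronic energy above the separated molecules at ωB97M-V/def2-TZVP//B3LYP-D3(BJ)/def2-SVP in the gas phase. The step as a whole comes to a reaction energy of 7.1 kcal/mol in electronic energy between the separate, relaxed molecules of the two sides at ωB97M-V/def2-TZVP//B3LYP-D3(BJ)/def2-SVP in the gas phase. Going from B3LYP-D3(BJ)/def2-SVP to ωB97M-V/def2-TZVP//B3LYP-D3(BJ)/def2-SVP, in electronic energy in the gas phase, raises the barrier, counted from the separated molecules, by 5.4 kcal/mol.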